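Let me start at the reactant end of the path and read what is drawn. The step as drawn is `CC(C)[C:9]([CH:1]=[CH2:3])=[N+:2]=[N-:5]>>CC(C)[C:9]1=[CH:1][CH2:3][N:5]=[N:2]1`. As drawn, from left to right, this step is a 1,5-electrocyclisation of a vinyldiazo compound to a 3H-pyrazole. I take the left side atom by atom. C9 carries an isopropyl group. C9 also carries the vinyl unit, with C1 double-bonded to C3. C1 has one hydrogen and C3 has two. C9 is double-bonded to N2, and N2 is double-bonded to N5. N2 bears the formal plus charge and N5 the formal minus charge. So the chain runs C3, C1, C9, N2, N5, with C3 and N5 at its two tips.

Now the right side. The drawn product holds a five-membered ring and carries no formal charges. N2 is joined to C9 and N5 to C3, so the ring reads C9, C1, C3, N5, N2. The isopropyl group stays on C9. No hydrogen moves. C3-N5 is the new bond. C1-C9 rises to a double bond. C3-C1 drops to a single bond. C9-N2 drops to a single bond. N2-N5 is drawn double on both sides. That is the list I carry along.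

The drawing leaves open where the transition state lies, how high the barrier stands and what shape the path has. I take these in turn, and I fix my terms now. Unless something else is named, an energy here is an electronic energy at B3LYP-D3(BJ)/def2-SVP in the gas phase, and a barrier is counted from the minimum at the reactant end of the path. By bond order is meant the Wiberg bond order in the IAO basis, by charge the IAO charge.

The atoms to watch are C3 and N5. At 4% of the stretch of the path in which the bonds change the electronic energy at B3LYP-D3(BJ)/def2-SVP in the gas phase is 13.6 kcal/mol above the minimum at the reactant end of the path, with C3-N5 at 2.59 Å (bond order 0.15).

Where does the transition state lie? The transition state lies at 41% of the stretch of the path in which the bonds change. And how does it rank by bond change? Judged by how far the bond changes have come, the transition state is early.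

How high is the barrier? The climb comes out as a barrier in electronic energy above the minimum at the reactant end of the path at B3LYP-D3(BJ)/def2-SVP in the gas phase that comes to 24.0 kcal/mol. Right beside it stands a barrier in electronic energy above the minimum at the reactant end of the path at ωB97M-V/def2-TZVP//B3LYP-D3(BJ)/def2-SVP in the gas phase that comes to 23.9 kcal/mol.

What shape does the path have? The path has a single stage.

At what point has C3-N5 come midway? C3-N5 is half changed at 49% of the stretch of the path in which the bonds change.

I stay with C3-N5 and go on to the far edge of the stretch. At 100% of the stretch of the path in which the bonds change the electronic energy at B3LYP-D3(BJ)/def2-SVP in the gas phase is 5.7 kcal/mol below the minimum at the reactant end of the path, with C3-N5 at 1.57 Å (bond order 0.97). The point at 100% of that stretch is not the path's end: its energy stands 3.6 kcal/mol above the minimum at the product end of the path. The calculation gives a -9.3 kcal/mol reaction energy in electronic energy between the minima at the two ends of the path at B3LYP-D3(BJ)/def2-SVP in the gas phase. On the same geometries the more reliable ωB97M-V/def2-TZVP gives this step a reaction energy of -16.9 kcal/mol.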